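Notes to self on `O=[CH:3][NH:9][C:2](O)=[O:5]>>[H]/[N:9]=[C:2](\O)[O:5][CH:3]=O`: C3-O5 is the bond to make, N9-C3 the bond to break. The bonds that change in this step: a carbon-oxygen bond forms, a carbon-nitrogen bond breaks, a carbon-nitrogen single bond becomes a double bond and a carbon-oxygen double bond becomes a single bond; the members of its class, steps that start from one molecule, drawn from two public data sets and recomputed here, share this pattern. In the steps of one class the same bonds change and the same ones share an atom; the members have at most 10 non-hydrogen atoms.

The reactant is a carbamic acid with a formyl group on its nitrogen. N9 stands between two carbons and bears one hydrogen. On one side is C3, the formyl carbon, with its doubly bonded oxygen and one hydrogen. On the other side is C2, the acid carbon, which bears a hydroxyl group and the doubly bonded O5. Both C2 and C3 are carbonyl carbons as drawn. C2 carries both N9 and O5, so these three atoms make a chain, with C3 attached at its nitrogen end. N9-C3 breaks and C3-O5 forms. N9-C2 rises to a double bond, and C2-O5 drops to a single bond. At the saddle point the reacting atoms C3, N9, C2 and O5 form a ring of four atoms. New in the product is an oxygen bridge: O5 links C2 to the formyl carbon C3, and N9 bears just its hydrogen and the double bond to C2.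

Measured from the minimum at the reactant end of the path, the two barriers share one level, B3LYP-D3(BJ)/def2-SVP in the gas phase, which also gave geometries and harmonic frequencies; in this class one molecule passes through the saddle point. Zero-point energy is what a molecule's vibrations keep at absolute zero; a barrier takes in its change from starting point to saddle point. A correction of -1.8 kcal/mol leads from this step's barrier of 49.7 kcal/mol in electronic energy to 47.9 kcal/mol with zero-point energy. 111 steps counted for the class: a median correction of -2.5 kcal/mol, four in five between -2.8 kcal/mol and -1.6 kcal/mol; this step's correction lies inside that range. With 2.5 kcal/mol taken off, the electronic barrier met the barrier with zero-point energy within 0.9 kcal/mol in at least four of five counted steps; the same serves for a further step of the class. Here: 49.7 kcal/mol less 2.5 kcal/mol leaves 47.2 kcal/mol, against 47.9 kcal/mol computed: 0.7 kcal/mol apart, inside the margin.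

How often such an estimate holds was counted on some computed cases of the class; for further cases it may hold less often.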